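`CCS/[CH:4]=[CH:3]/[CH:8]=[CH2:1].O=[N+]([O-])[C:7]#[C:5]C(F)(F)F`

What does exchanging the methyl group on C4 of the diene for an ethylthio group do to the barrier and the transition state of its cycloaddition with the alkyne that carries a nitro group and a trifluoromethyl group?

As drawn, the ethylthio member is `CCS/[CH:4]=[CH:3]/[CH:8]=[CH2:1].O=[N+]([O-])[C:7]#[C:5]C(F)(F)F>>CCS[C@@H:4]1[CH:3]=[CH:8][CH2:1][C:5](C(F)(F)F)=[C:7]1[N+](=O)[O-]`, and the methyl member starts from the diene `C/[CH:4]=[CH:3]/[CH:8]=[CH2:1]` with the same alkyne. The alkyne bears the nitro group on C7 and the trifluoromethyl group on C5. The diene ends in a methylene group at C1 and carries the varied group on C4, so the change sits directly on an atom that gains a bond. Two bonds form, C1-C5 and C4-C7, a ring of six atoms closes, C1-C8 and C3-C4 drop to single bonds, C5-C7 drops from a triple to a double bond, and C8-C3 rises to a double bond.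

From these structures one would expect the alkyne to act as a very electron-poor partner and the diene to supply the electrons. The barrier should then depend chiefly on how well the group on C4 raises the electron density of the diene. The forecaster judged methyl to be a weak donor. The forecaster reasoned that the sulfur lone pair would conjugate with the diene and that ethylthio would be a far stronger donor. The forecaster expected the donor effect of sulfur to outweigh any cost at the C4-C7 contact, and it expected a clearly lower barrier for the ethylthio diene.

The level is ωB97M-V/def2-TZVP//B3LYP-D3(BJ)/def2-SVP in the gas phase, the energies are given in electronic energy and a barrier is counted from the separated molecules, unless something else is named. The blind forecast that the ethylthio member would have the lower barrier holds: the barrier in electronic energy above the separated molecules at ωB97M-V/def2-TZVP//B3LYP-D3(BJ)/def2-SVP in the gas phase for the ethylthio member, 4.8 kcal/mol, is lower than that for the methyl member, 6.7 kcal/mol. As for the size of the gap, the blind forecast of 4.0 kcal/mol for the gap by which the ethylthio member would lie below the other, both barriers taken in electronic energy above the separated molecules at ωB97M-V/def2-TZVP//B3LYP-D3(BJ)/def2-SVP in the gas phase, came out 2.1 kcal/mol too large. The barrier in electronic energy above the separated molecules at ωB97M-V/def2-TZVP//B3LYP-D3(BJ)/def2-SVP in the gas phase of the ethylthio member lies 1.9 kcal/mol below that of the methyl member.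

Now each transition state, beginning at C4, the atom that carries the change. The bond to ask about next is C4-C7. In the optimised structures, C4-C7 at the transition state of the methyl member, 2.66 Å, is shorter than that bond at the transition state of the ethylthio member, 2.88 Å. For the progress of the bonds, by bond order is meant the Wiberg bond order in the IAO basis, at B3LYP-D3(BJ)/def2-SVP. The other forming bond comes next: the two members are about the same in the C1-C5 distance and the mean share of their change in bond order that the two forming bonds have made, all at the transition state. Within the ethylthio member, C1-C5 at the transition state of the ethylthio member, 2.21 Å, is shorter than C4-C7, 2.88 Å, and at the transition state of the ethylthio member, C1-C5 is further along than C4-C7. Within the methyl member, C1-C5 at the transition state of the methyl member, 2.23 Å, is shorter than C4-C7, 2.66 Å.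

How evenly do the two forming bonds change? Here the synchronicity at the transition state of the methyl member, 0.61, is larger than that at the transition state of the ethylthio member, 0.38. As to the position on the path, the transition state is early in both members.

Where does the step end? The ethylthio member ends it with a reaction energy for the ethylthio member of -84.5 kcal/mol in electronic energy between the separate, relaxed molecules of the two sides at ωB97M-V/def2-TZVP//B3LYP-D3(BJ)/def2-SVP in the gas phase. The methyl member comes to a reaction energy for the methyl member of -85.5 kcal/mol in electronic energy between the separate, relaxed molecules of the two sides at ωB97M-V/def2-TZVP//B3LYP-D3(BJ)/def2-SVP in the gas phase. One further pair of barriers remains: in the calculation, the barrier in electronic energy above the separated molecules at B3LYP-D3(BJ)/def2-SVP in the gas phase for the ethylthio member, -3.7 kcal/mol, is lower than that for the methyl member, -0.1 kcal/mol.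

And the C4-C7 distance at the transition state: does it go along with the barrier in this pair?

In this pair the lower barrier in electronic energy above the separated molecules at ωB97M-V/def2-TZVP//B3LYP-D3(BJ)/def2-SVP in the gas phase goes with the longer C4-C7 distance at the transition state.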